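`CO[C@H:4]1[CH:9]=[C:7](C2CC2)[C:3]1=O`

Start with what is drawn. A methoxy group sits on C4, which also carries one hydrogen and is the stereocentre of the starting molecule. A cyclopropyl group sits on C7. C3 is the carbonyl carbon: it carries its oxygen and is bonded to C4 on one side and to C7 on the other. C9 carries a hydrogen and is double-bonded to C7.

The starting molecule, `CO[C@H:4]1[CH:9]=[C:7](C2CC2)[C:3]1=O`, is a ketone whose carbonyl carbon belongs to a four-membered all-carbon ring, and that ring holds one carbon-carbon double bond. Walking round it gives C3, C4, C9, C7 and back to C3. The carbon with the methoxy group and the carbon with the cyclopropyl group therefore lie across the ring from each other, with C3 and C9 between them. The cyclopropyl group has a three-membered ring of its own, and none of its bonds changes.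

Now the reaction itself. C3-C4 breaks, and the four-membered ring opens. C3-C7 rises to a double bond, C9-C4 rises to a double bond, and C7-C9 drops to a single bond. No new pair of atoms becomes bonded.

The product, `CO/[CH:4]=[CH:9]/[C:7](C1CC1)=[C:3]=O`, is an open chain that runs C4, C9, C7, C3 and ends in the carbonyl oxygen. The two carbons of the broken bond now stand at opposite ends of this carbon chain. The methoxy group stays on C4, which has lost its stereocentre and is now a doubly bonded carbon of an enol ether, with the new double bond drawn (E). The cyclopropyl group stays on C7, now the carbon between C9 and C3. C3 ends up with two double bonds, one to C7 and one to its oxygen.

For this reaction's class there is a card, counted over 42 reactions that we computed ourselves; as drawn, each is an electrocyclic ring opening of a cyclobutenone to a vinylketene, and each has a path that joins its two ends; all of them are computed here along the path that forms the new stereogenic double bond in the (E) form, and have an alkyl group as their varied group. Energies are electronic energies at ωB97M-V/def2-TZVP//B3LYP-D3(BJ)/def2-SVP in the gas phase; a barrier counts from the minimum at the reactant end of the path. Eight of ten barriers of the card lie between 25.0 kcal/mol and 33.3 kcal/mol; the median is 29.1 kcal/mol. Tried on its own members, each left out in turn, the median of the others misses the calculated barrier by 2.5 kcal/mol on the mean; 48% of these estimates lie within two kcal/mol. For this reaction the estimate, the median of the other members, is 29.1 kcal/mol. Calculated, the barrier is 26.1 kcal/mol. Against the card's middle eight tenths this barrier lies inside the span. The estimate missed by 3.0 kcal/mol, too high; that is about as large as the card's mean error of 2.5 kcal/mol. At the saddle point, C3-C4 measures 2.09 Å to 2.19 Å in eight of ten of the card's reactions, 2.12 Å by the card's estimate and 2.10 Å in the calculation. By how far its bonds have changed, this is a central transition state.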